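Let us begin with what the forecaster could see: the structures, the bonds that change, the level and the medium. Every number of the calculation stayed hidden from it. We put the reaction on the board as `CC(C)[C:5]([O:2][CH2:6][CH:7]=[CH2:9])=[S:3]>>CC(C)[C:5](=[O:2])[S:3][CH2:9][CH:7]=[CH2:6]`.

As drawn, from left to right, this step is a concerted [3,3] rearrangement of an O-allylic thiono compound to the S-allylic thiolo compound.

Reading the drawing, C5 bears the isopropyl group, is double-bonded to S3 and is singly bonded to O2. O2 carries the allyl chain through C6, and the chain ends in the C7-C9 double bond. O2-C6 breaks and S3-C9 forms. C7-C9 drops to a single bond and C6-C7 rises to a double bond. C5-O2 rises to a double bond and S3-C5 drops to a single bond. The atoms S3, C5, O2, C6, C7 and C9 make up a ring of six atoms, and at the saddle point the calculation has that ring as a boat.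

What would somebody say with only this drawing in hand? The forecaster reasoned that a carbon-oxygen double bond would be far stronger than a carbon-sulfur double bond, and that the product should sit well below the reactant. From that driving force it expected an early transition state, with the breaking bond only modestly stretched and the forming bond still long. The forecaster thought that sulfur would be large and polarizable, and that S3-C9 could deliver useful bonding at a long contact. O2-C6 was expected to stretch from its normal length. For the height, the forecaster pictured a boat in which the ends of the two three-atom fragments would eclipse. The forecaster reasoned that a boat should therefore lie above a chair. The forecaster concluded that its chair estimate plus that boat penalty would give the barrier.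

Now the optimised structure. For the sulfur end of the ring we write S3-C9 at 1.84 Å at the product end of the path, then S3-C9 at 2.54 Å at the transition state. The forecast of 2.55 Å for S3-C9 came out 0.01 Å too long, which counts as a hit. For the oxygen end we write O2-C6 at 1.44 Å at the reactant end of the path, then O2-C6 at 1.89 Å at the transition state. The forecast of 1.98 Å for O2-C6 came out 0.09 Å too long, which counts as a hit.

How high does the step stand? Energies are given in enthalpy at ωB97M-V/def2-TZVP//B3LYP-D3(BJ)/def2-SVP in the gas phase, unless something else is named, and a barrier is counted from the minimum at the reactant end of the path. For the step as a whole we note a reaction energy of -13.6 kcal/mol in enthalpy between the minima at the two ends of the path at ωB97M-V/def2-TZVP//B3LYP-D3(BJ)/def2-SVP in the gas phase. The calculation gives a 31.0 kcal/mol barrier in enthalpy above the minimum at the reactant end of the path at ωB97M-V/def2-TZVP//B3LYP-D3(BJ)/def2-SVP in the gas phase. The blind forecast of 30.0 kcal/mol for the barrier in enthalpy above the minimum at the reactant end of the path at ωB97M-V/def2-TZVP//B3LYP-D3(BJ)/def2-SVP in the gas phase came out 1.0 kcal/mol too low, which counts as a hit.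

How far have the bonds come at the saddle point? Charges are IAO charges and bond orders are Wiberg bond orders in the IAO basis, at B3LYP-D3(BJ)/def2-SVP. The two bonds in play carry a bond order of 0.34 for S3-C9 at the transition state and a bond order of 0.44 for O2-C6. Around the heteroatoms we read a bond order of 1.47 for C5-O2 and a bond order of 1.40 for S3-C5. Along the allyl chain we read a bond order of 1.35 for C6-C7 and a bond order of 1.53 for C7-C9. On oxygen we write a charge of -0.29 e on O2 at the reactant end of the path, then a charge of -0.37 e on O2 at the transition state. On sulfur we write a charge of -0.19 e on S3 at the reactant end of the path, then a charge of -0.18 e on S3 at the transition state.

The optimised saddle point has a single imaginary frequency of 439i cm-1. The path has a single stage. Of the stretching of the two forming and breaking bonds in the imaginary mode, O2-C6 makes up 75%. S3-C9 stands at 34% of its change in bond order at the transition state, and O2-C6 stands at 51% of its change in bond order. The two forming and breaking bonds have made 43% of their change in bond order on average. Turning to the look of the saddle point, the blind forecast that the transition state would be early does not hold: this is a central transition state.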